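The first thing a forecaster would weigh in `C(c1ccc(cc1)Cl)[N:4](CCC(C)C)Cc1sc([N+](=O)[O-])cc1.C[CH2:5][Br:2]>>CC(C)CC[N@@+:4](Cc1ccc(Cl)cc1)(Cc1ccc([N+](=O)[O-])s1)[CH2:5]C.[Br-:2]` is how willing the lone pair on N4 should be to reach C5. What happens here is a halide displacement at carbon by a tertiary amine. The forecaster reasoned that the two benzylic-type arms on N4 would pull electron density from the nitrogen, the nitrothiophene arm especially. The lone pair was thought to be less nucleophilic than in a simple trialkylamine. The same arms should also obstruct the approach to C5. The methyl group on C5 should add a further cost to backside attack, compared with a methyl halide. The forecaster concluded that both effects would raise the barrier. Two effects should work the other way. The forecaster expected dispersion attraction between the large substrate and the bromoethane. The nitro-bearing ring and the aryl groups might stabilize the developing charge separation. The departing bromide might find weakly acidic benzylic hydrogens nearby. The forecaster judged that these attractions would lower the apparent barrier. A small trialkylamine with methyl bromide was thought to give the baseline. The ethyl group and the deactivated amine should add to that baseline, and dispersion should remove part of the addition. The forecaster inferred a single barrier from this balance. The forecaster pictured the C5-Br2 bond as clearly stretched at the transition state. N4-C5 should be slightly longer than for an unhindered amine, because the arms would stand in the approach.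

Now the calculation. A neural network potential named OrbMol v2 supplied both energies and geometries. The zero is the separate molecules, in gas-phase electronic energy, save where noted. For this pair of reactants the calculation arrives at a 29.7 kcal/mol barrier. The blind guess of 19.0 kcal/mol for the barrier turned out 10.7 kcal/mol too low. The geometry of the saddle point comes next. GFN2-xTB provided the Wiberg bond orders and the charges. The two reacting bonds show an N4-C5 bond order of 0.39 in the transition state and a C5-Br2 bond order of 0.47. The three reacting atoms define an angle N4-C5-Br2 of 162° in the transition structure. For the new bond, the product has an N4-C5 distance of 1.52 Å at the end of the path, and the saddle point has an N4-C5 length of 1.97 Å at the saddle point. The forecast of 2.05 Å for N4-C5 ended up 0.08 Å too long. For the breaking bond, the reactant has a C5-Br2 separation of 1.95 Å in the path's first minimum, and the saddle point has a C5-Br2 length of 2.56 Å at the saddle point. The forecast of 2.50 Å for C5-Br2 proved 0.06 Å too short. A single initial conformer underlies the barrier. The potential approximates ωB97M-V in def2-TZVPD.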